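`C[N-:8][N+:4]#[C:2]C(F)(F)F.CC(=O)O[CH:3]=[CH2:1]`

Two new bonds have to be made here: C2-C3 forms and N8-C1 forms, and nothing is broken outright. The partners are `C[N-:8][N+:4]#[C:2]C(F)(F)F`, a three-atom unit with the trifluoromethyl group on C2 and a methyl group on N8, and `CC(=O)O[CH:3]=[CH2:1]`, a vinyl ester whose acetoxy group sits on C3. In the drawn structures C2-N4 drops to a double bond and C3-C1 drops to a single bond. The product `CC(=O)O[C@@H:3]1[C:2](C(F)(F)F)=[N:4][N:8](C)[CH2:1]1` holds a ring of five atoms, with the acetoxy carbon next to the carbon that carries the trifluoromethyl group.

How high is the hill between the two free molecules and this ring? And which number is meant when somebody says "the barrier"? One saddle point can be quoted in several ways, and a convention is needed at the start: energies are given in electronic energy at ωB97M-V/def2-TZVP//B3LYP-D3(BJ)/def2-SVP in the gas phase, unless something else is named, and a barrier is counted from the separated molecules.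

On that footing the calculation finds a barrier of 8.2 kcal/mol in electronic energy above the separated molecules at ωB97M-V/def2-TZVP//B3LYP-D3(BJ)/def2-SVP in the gas phase. This is the bare figure, with vibrations left out. With the vibrational ground level counted in, the same saddle point shows a barrier of 9.2 kcal/mol in electronic energy with zero-point energy above the separated molecules at ωB97M-V/def2-TZVP//B3LYP-D3(BJ)/def2-SVP in the gas phase. What does the thermal correction do? Here going from electronic energy to enthalpy at B3LYP-D3(BJ)/def2-SVP in the gas phase moves the barrier, counted from the separated molecules, by 0.5 kcal/mol, which counts as about the same.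

What happens when two molecules become one and free energy is the yardstick? At this point going from electronic energy to free energy (harmonic, 1 atm) at B3LYP-D3(BJ)/def2-SVP in the gas phase raises the barrier, counted from the separated molecules, by 14.6 kcal/mol. The computed result is then a barrier of 22.8 kcal/mol in free energy (harmonic, 1 atm) above the separated molecules at ωB97M-V/def2-TZVP//B3LYP-D3(BJ)/def2-SVP in the gas phase.

A free energy also depends on the concentration to which it refers. The standard state for dissolved species is a concentration of one mole per litre for every species, whereas the gas convention refers each species to a pressure of one atmosphere. Quoted on the molar footing, the step has a barrier of 20.9 kcal/mol in free energy (harmonic, 1 M) above the separated molecules at ωB97M-V/def2-TZVP//B3LYP-D3(BJ)/def2-SVP in the gas phase.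

The softest vibrations are the last item, and they can be handled by another recipe. With that treatment the molar figure is a barrier of 21.4 kcal/mol in free energy (low modes after Grimme, 1 M) above the separated molecules at ωB97M-V/def2-TZVP//B3LYP-D3(BJ)/def2-SVP in the gas phase. Back at the gas convention, the same treatment yields a barrier of 23.3 kcal/mol in free energy (low modes after Grimme, 1 atm) above the separated molecules at ωB97M-V/def2-TZVP//B3LYP-D3(BJ)/def2-SVP in the gas phase.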